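Start with what the drawing shows. In `C#[C:3]/[N+:9]([C-:4]=C)=[C:5](/C)O` the positively charged N9 carries three carbon neighbours: C3, the inner carbon of an ethynyl group; C4, a negatively charged carbon that is doubly bonded to a terminal methylene; and C5, drawn with a double bond to N9 and bearing a methyl and a hydroxyl group. In `C#[C:3][C:4](=C)/[N:9]=[C:5](\C)O` the ethynyl group sits on C4, and no formal charges remain. So N9-C3 breaks and C4-C3 forms, and C3, C4 and N9 make up a ring of three atoms at the transition state.

What has to be known next? How high is the barrier for this shift, and how much time does that barrier stand for? An energy needs its convention stated, and here what follows is free energy (low modes after Grimme, 1 M) at ωB97M-V/def2-TZVP on geometries from B3LYP-D3(BJ)/def2-SVP in the gas phase wherever nothing else is named, with each barrier counted from the minimum at the reactant end of the path. For the migration of C3 the calculation finds a 28.7 kcal/mol barrier in free energy (low modes after Grimme, 1 M) above the minimum at the reactant end of the path at ωB97M-V/def2-TZVP//B3LYP-D3(BJ)/def2-SVP in the gas phase.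

A barrier alone is no time. A rate constant is what transition state theory makes of such a barrier at one stated temperature, for the gas phase. A half-life is the time after which half of the starting molecules are left at that rate constant. Which values come out? Transition state theory returns an Eyring rate constant of 9.1 x 10^-4 s-1 at 393 K (120 °C), from the free energy (low modes after Grimme, 1 M) barrier carried to that temperature. That rate constant yields a half-life of 12.7 min at 393 K (120 °C), from the free energy (low modes after Grimme, 1 M) barrier carried to that temperature. Such a time is counted in minutes.

How firmly can these figures be held?

None of these times is sharper than the barrier behind it, and a barrier at this level may be off by 3 to 5 kcal/mol, which at room temperature is a factor of about 160 to 4,600 in rate.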